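Look first at the reaction as drawn: `N#Cc1ccc([N:5]=[N+:1]=[N-:9])cc1.CO[CH:7]=[CH2:8]>>CO[C@@H:7]1[N:9]=[N:1][N:5](c2ccc(C#N)cc2)[CH2:8]1`. On the left stands an aryl azide. N5 carries a benzene ring with a cyano group at the para position, N1 sits in the middle of the azide, and N9 is its bare terminal nitrogen. Its partner is an alkene with two different ends. C8 is a plain methylene end, and C7 carries a methoxy group through oxygen. Now swap that one group. The same azide meets `[CH2:8]=[CH:7]C`, where a methyl group sits on C7 and every other atom stays as it was. Two bonds must form, N5-C8 and N9-C7, and they close a ring of five atoms. So the change sits directly on an atom that gains a bond.

What should this swap do? The forecaster reasoned that the cyano group would leave the azide short of electrons and that the alkene would act as the nucleophile. It reasoned that a methoxy group on C7 would be a strong donor through its oxygen lone pairs. That donation should push up the highest occupied orbital of the alkene and should steady any positive charge developing at C7. A methyl group was thought to do the same far more weakly. The forecaster concluded that the methoxy member would have the clearly lower barrier, and it expected a gap of definite size between the two members.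

What follows is electronic energy at ωB97M-V/def2-TZVP on geometries from B3LYP-D3(BJ)/def2-SVP in the gas phase, with each barrier counted from the separated molecules, wherever nothing else is named. The blind forecast that the methoxy member would have the lower barrier does not hold: the barrier in electronic energy above the separated molecules at ωB97M-V/def2-TZVP//B3LYP-D3(BJ)/def2-SVP in the gas phase for the methoxy member, 23.3 kcal/mol, is higher than that for the methyl member, 19.6 kcal/mol. Now the gap. The blind forecast of 4.0 kcal/mol for the gap by which the methoxy member would lie below the other, both barriers taken in electronic energy above the separated molecules at ωB97M-V/def2-TZVP//B3LYP-D3(BJ)/def2-SVP in the gas phase, came out 7.7 kcal/mol too large. Read from one member to the other, the barrier in electronic energy above the separated molecules at ωB97M-V/def2-TZVP//B3LYP-D3(BJ)/def2-SVP in the gas phase of the methoxy member lies 3.7 kcal/mol above that of the methyl member.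

So what do you find at the two transition states? Begin with the bond closing on the carbon that holds the changed group. N9-C7 at the transition state of the methyl member, 2.12 Å, is shorter than that bond at the transition state of the methoxy member, 2.16 Å. Then go to the methylene end of the alkene, where the aryl-bearing nitrogen attaches. N5-C8 at the transition state of the methyl member, 2.19 Å, is longer than that bond at the transition state of the methoxy member, 2.13 Å. Now stay inside each member. In the methyl case, N5-C8 at the transition state of the methyl member, 2.19 Å, is longer than N9-C7, 2.12 Å. The methoxy member shows lengths of 2.13 Å for N5-C8 and 2.16 Å for N9-C7 at the transition state of the methoxy member.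

Lengths are one measure, and bond orders are another: the bond orders are of Wiberg's kind, in the IAO basis, at B3LYP-D3(BJ)/def2-SVP. How far has each forming bond come? The two members are about the same in the share of its change in bond order that N5-C8 has made and the share of its change in bond order that N9-C7 has made, all at the transition state. And where on the path do these saddle points stand? The transition state is early in both members.

Where does the step end? You can draw the methoxy product yourself, `CO[C@H:7]1[CH2:8][N:5](c2ccc(C#N)cc2)[N:1]=[N:9]1`: a five-membered ring of N5, N1, N9, C7 and C8, with the aryl ring on N5 and the methoxy group on C7. For the two products, the reaction energy in electronic energy between the separate, relaxed molecules of the two sides at ωB97M-V/def2-TZVP//B3LYP-D3(BJ)/def2-SVP in the gas phase for the methoxy member, -30.1 kcal/mol, is higher than that for the methyl member, -32.8 kcal/mol. Lay one last pair of barriers beside the first: the barrier in electronic energy above the separated molecules at B3LYP-D3(BJ)/def2-SVP in the gas phase for the methoxy member, 16.6 kcal/mol, is higher than that for the methyl member, 13.1 kcal/mol.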